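Which bonds form and which break? I write the thing down: `O=[C:1]1C[NH:11]1.C[N:9]=[C:5]=[NH:12]>>C[N:9]1[CH:5]=[N:12][NH:11]C[C:1]1=O`. I go through it bond by bond. C5-H12 forms. N11-N12 forms. N9-C1 forms. I count three new bonds. N12-H12 breaks. N11-C1 breaks. I count two lost bonds. N9-C5 drops to a single bond. Good, the list is done.

Now the molecules. One partner is `O=[C:1]1C[NH:11]1`. It is a ring of three atoms. In it I see a carbonyl carbon, C1, then a methylene group, then a nitrogen, N11, which bears one hydrogen. The other partner is `C[N:9]=[C:5]=[NH:12]`. It is a chain. A methyl group sits on N9. N9 is double-bonded to C5. C5 is double-bonded to N12 too. N12 bears H12. C5 holds these two double bonds and carries nothing beyond them.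

I follow the atoms. H12 leaves N12 and lands on C5, the atom next door. The small ring opens between N11 and C1. N11 takes hold of N12. C1 takes hold of N9. The chain of three atoms is stitched into the opened ring at both of its ends.

The product is `C[N:9]1[CH:5]=[N:12][NH:11]C[C:1]1=O`. It is a ring of six atoms. I walk round it: N9 with its methyl group, C5 with the former H12, N12, N11 with its own hydrogen, the methylene group, C1 with its oxygen. New at the end: a nitrogen-nitrogen single bond, a carbon-hydrogen bond at C5, an amide link from C1 to N9. Gone: the three-membered ring, and the carbon with two double bonds to nitrogen. N11 keeps its hydrogen throughout. The methyl and the methylene hydrogens stay where they are. One hydrogen moves, H12. Settled.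

On to the other one: `[C-:14]#[O+:3].[H]/N=[C:8](\C=C)[NH:10]O>>[H]/N=[C:8](\C=C)[C:14](=[O:3])[NH:10]O`. C14-C8 forms. N10-C14 forms. N10-C8 breaks. I count two new bonds and one lost bond.

One partner is `[C-:14]#[O+:3]`, carbon monoxide. Its carbon is C14 and its oxygen is O3. It is drawn with a triple bond, a minus charge on the carbon and a plus charge on the oxygen. The other partner is `[H]/N=[C:8](\C=C)[NH:10]O`. Its centre is C8. C8 holds three things: a double bond to a nitrogen that bears one hydrogen, a vinyl group, and N10. N10 bears one hydrogen and a hydroxyl group.

I follow the atoms again. C14 goes in between C8 and N10. The product is `[H]/N=[C:8](\C=C)[C:14](=[O:3])[NH:10]O`. There C14 is bonded to C8 and to N10 and is drawn with a double bond to O3. The formal charges are gone. New at the end: a carbon-carbon bond and a carbonyl group that links C8 to N10. The vinyl group, the hydroxyl group and the imine nitrogen are untouched. Every hydrogen keeps its place. The molecule is an open chain at the start and at the end.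

Now side by side, off the drawings. Alike: each reaction gives up a carbon-nitrogen bond and makes a new carbon-nitrogen bond at a carbon that carries oxygen. Each product has a carbonyl carbon next to nitrogen. Unlike: one opens a small ring and closes a six-membered one, the other has rings nowhere in its drawn molecules. One joins nitrogen to nitrogen, the other joins carbon to carbon. One has a methyl group, the other a vinyl and a hydroxyl group. There is plenty that differs. I look at the hydrogens and at the count of molecules: in the first reaction a hydrogen is among the atoms whose bonds form or break, in the second reaction none is; both start from two molecules and end as one.

All barriers here stand at ωB97M-V/def2-TZVP on geometries from B3LYP-D3(BJ)/def2-SVP in the gas phase; each barrier is counted from the separated molecules. Zero-point and thermal terms come from a frequency calculation at B3LYP-D3(BJ)/def2-SVP, at 298.15 K. From electronic energy to free energy, the first reaction's barrier in kcal/mol reads 67.6 (electronic energy), 66.2 (zero-point energy added), 65.9 (enthalpy), 77.0 (free energy, harmonic, 1 atm), 75.8 (free energy, low modes after Grimme, 1 M). The barrier of the second reaction, kind by kind, in kcal/mol: 69.3 (electronic energy), 68.8 (with zero-point energy), 67.9 (enthalpy), 79.0 (free energy, harmonic, 1 atm), 77.2 (free energy, low modes after Grimme, 1 M). At 298.15 K a move of the standard state from 1 atm to 1 M takes 1.9 kcal/mol (RT ln 24.46) off both free-energy barriers: two molecules become one saddle point in each reaction. The low modes' treatment after Grimme moves the first reaction's barrier by +0.7 and the second's by +0.1 kcal/mol in the last step, apart from the standard state.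

With the ring closure placed beside the carbon monoxide insertion, counted as the first reaction's barrier less the second's, the gap is -1.7 kcal/mol in electronic energy and -1.4 kcal/mol in free energy (low modes after Grimme, 1 M): it has moved by no more than 1.0 kcal/mol. One side opens a three-membered ring and moves a hydrogen; the other slides carbon monoxide into a chain. The gap between the two barriers, the first reaction's less the second's, is -1.7 kcal/mol in electronic energy and -1.4 kcal/mol in free energy (low modes after Grimme, 1 M): a change by +0.3 kcal/mol, made up of -0.9 from zero-point energy, +0.6 from the step to enthalpy, 0.0 from the step to free energy and +0.6 kcal/mol from the last step. Of the four steps zero-point energy moves the gap most; zero-point energy and the step to enthalpy pull against each other. For the hydrogen shift and for the insertion, with zero-point energy the first reaction's barrier changes by -1.4 and the second reaction's by -0.5 kcal/mol: the lower step, by 0.9 kcal/mol, is the first reaction's. Off the drawings I count the bonds to hydrogen, three on the small ring, four on the methyl chain, six on the partner of carbon monoxide: the first reaction has seven modes above 2,500 cm-1 in the two separate molecules and six at the saddle point; the second has six and six; in both the first count equals the number of bonds to hydrogen atoms; in the first reaction one bond to hydrogen breaks, N12-H12, and one such mode is missing at the saddle point; in the second reaction none breaks and none is missing. Stretches of bonds to hydrogen go on one side, everything else on the other: the first reaction's zero-point step has -5.2 from the modes above 2,500 cm-1 and +3.8 kcal/mol from all other modes together, the second's -0.9 and +0.4 kcal/mol: the part of the modes above 2,500 cm-1 is the lower in the first reaction, by 4.3 kcal/mol. My pair is a hydrogen shift with ring closure beside a carbon monoxide insertion, and in this pair, as in 69 of 100 of its kind, the lower zero-point step is that of the reaction with a hydrogen among the atoms whose bonds form or break. The modes above 2,500 cm-1 are the stretches of the bonds to hydrogen; in the first reaction the hydrogen whose bond breaks has no such stretch at the saddle point, and that stretch's zero-point energy comes off the barrier.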